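The forecaster reasoned from `C[C:1](=[O:3])/[CH:4]=[CH:9]/Cl.c1coc([CH:8]=[CH2:6])c1>>C[C:1]1=[CH:4][C@H:9](Cl)[C@H:8](c2ccco2)[CH2:6][O:3]1` that the chain O3, C1, C4 and C9 would take up the two vinyl carbons C8 and C6. The step drawn here, read from left to right, is a hetero-Diels-Alder reaction of a heterodiene with an alkene. Partner A is `C[C:1](=[O:3])/[CH:4]=[CH:9]/Cl`, which bears C1, O3, C4 and C9, and partner B is `[CH2:6]=[CH:8]c1ccco1`, which bears C6 and C8. Two bonds form, C9-C8 and O3-C6, and they close a ring of six atoms: O3, C1, C4, C9, C8 and C6. C4-C1 rises to a double bond, while C1-O3, C9-C4 and C8-C6 each drop to a single bond. The methyl group stays on C1, the chlorine stays on C9 and the furan ring stays on C8, and C6 ends as a methylene group joined to O3.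

The forecaster argued that the carbonyl group and the chlorine on C9 would leave partner A short of electrons, and that the furan ring would push density into the vinyl group of partner B. It reasoned that charge would leak from partner B toward partner A as the new bonds grew. The forecaster thought that the furan ring would stabilize positive charge at C8, and that this would pull O3-C6 closer in its development. The forecaster expected C9-C8 to be shorter than O3-C6 at the saddle point, with both stretched relative to the product. The forecaster concluded that the transition state would be central, roughly midway along the path. The forecaster judged that the match between the partners would help the barrier, but that the vinyl group would be only mildly activated and that the chlorine on C9 would stand in the way of the approaching carbon.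

The calculation locates a saddle point with a single imaginary frequency of 548i cm-1. The optimised saddle point has a C9-C8 distance of 2.15 Å at the transition state; the forecast of 2.15 Å for C9-C8 turned out exactly right, which counts as a hit. The second new bond is the oxygen end of the ring, where the same structure has an O3-C6 distance of 1.91 Å. The forecast of 2.35 Å for O3-C6 turned out 0.44 Å too long. For comparison, the path ends with a C9-C8 distance of 1.55 Å at the product end of the path and an O3-C6 distance of 1.42 Å.

How far the bonds have come needs a measure: by bond order is meant the Wiberg bond order in the IAO basis, by charge the IAO charge, at B3LYP-D3(BJ)/def2-SVP. The saddle point carries a C9-C8 bond order of 0.40 at the transition state and an O3-C6 bond order of 0.45. Along the chain of partner A stand a C4-C1 bond order of 1.39, a C9-C4 bond order of 1.38 and a C1-O3 bond order of 1.39. The vinyl unit of partner B has a C8-C6 bond order of 1.35. C9-C8 stands at 41% of its change in bond order, and O3-C6 stands at 47% of its change in bond order. The two forming bonds have made 44% of their change in bond order on average, with a synchronicity of 0.92 at the transition state. C9-C8 makes up 53% of the stretching of the two forming bonds in the imaginary mode, and O3-C6 makes up 47% of the stretching of the two forming bonds in the imaginary mode. As to the place of the saddle point on the path, the blind forecast that the transition state would be central holds: the saddle point is central. Along the path the bonds change in one stage.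

The frontier orbitals of the two molecules come in here, with the HOMO of partner A at -7.1 eV at B3LYP-D3(BJ)/def2-SVP and the LUMO of partner A at -1.9 eV at B3LYP-D3(BJ)/def2-SVP. On the other side stand the HOMO of partner B at -5.9 eV at B3LYP-D3(BJ)/def2-SVP and the LUMO of partner B at -0.9 eV at B3LYP-D3(BJ)/def2-SVP. The gap from the HOMO of partner B to the LUMO of partner A at B3LYP-D3(BJ)/def2-SVP, 4.0 eV, is smaller than the gap from the HOMO of partner A to the LUMO of partner B at B3LYP-D3(BJ)/def2-SVP, 6.1 eV.

The energies rest on one convention: unless something else is named, barriers are counted from the separated molecules and given in electronic energy, in the gas phase, at ωB97X-D/def2-TZVP//B3LYP-D3(BJ)/def2-SVP. Bending the two molecules into their shapes at the saddle point has its price, and the electronic distortion energy of partner A at B3LYP-D3(BJ)/def2-SVP in the gas phase, 18.4 kcal/mol, is larger than that of partner B, 12.4 kcal/mol. Set against this price stands an electronic interaction energy of -12.9 kcal/mol between the two distorted partners at the transition state at B3LYP-D3(BJ)/def2-SVP in the gas phase. The step as a whole comes with a -26.7 kcal/mol reaction energy at ωB97X-D/def2-TZVP//B3LYP-D3(BJ)/def2-SVP in the gas phase, in electronic energy, between the separate, relaxed molecules of the two sides. The height of the barrier is the remaining question. Keeping the structures of the saddle point and of the minima on both sides as B3LYP-D3(BJ)/def2-SVP gave them, the barrier in electronic energy above the separated molecules in the gas phase is 18.0 kcal/mol at B3LYP-D3(BJ)/def2-SVP, 17.8 kcal/mol at B3LYP-D3(BJ)/6-31G(d), 22.6 kcal/mol at B3LYP-D3(BJ)/def2-TZVP, 24.9 kcal/mol at ωB97M-V/def2-TZVP and 27.3 kcal/mol at ωB97X-D/def2-TZVP. The blind forecast of 25.0 kcal/mol for the barrier in electronic energy above the separated molecules at ωB97X-D/def2-TZVP//B3LYP-D3(BJ)/def2-SVP in the gas phase turned out 2.3 kcal/mol too low.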